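Look at the groups on the reacting atoms in `C[O:6][C:3][CH2:7]c1ccccn1>>C[O:6]/[CH:3]=[CH:7]/c1ccccn1`. On the left, C3 has just two neighbours: O6 of the methoxy group, and C7. C7 carries the pyridine ring, joined through the ring carbon next to the nitrogen, and two hydrogens, one of which is H7. On the right, C3 carries O6 and the former H7, while C7 carries the ring and its remaining hydrogen. As drawn, from left to right, this step is a 1,2-shift of hydrogen in a singlet carbene.

Which bonds have to change? H7-C7 breaks and H7-C3 forms. C7-C3 rises to a double bond. You now have several open questions. Where does the moving hydrogen stand at the saddle point? How far has each bond come by then? Does charge shift between the two carbons? And how high is the climb?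

Take the geometry to begin with. The path opens with H7-C7 at 1.11 Å at the reactant end of the path and closes with H7-C3 at 1.09 Å at the product end of the path. The saddle point between them shows 1.32 Å for H7-C3 and 1.33 Å for H7-C7 at the transition state. The optimised structure there has a single imaginary frequency of 1360i cm-1. Which bond carries that motion? H7-C3 makes up 39% of the stretching of the two forming and breaking bonds in the imaginary mode, and H7-C7 makes up 61% of the stretching of the two forming and breaking bonds in the imaginary mode.

How far has each bond come? You need a measure for that. Bond orders are Wiberg bond orders in the IAO basis and charges are IAO charges, at B3LYP-D3(BJ)/def2-SVP. H7-C3 has made 47% of its change in bond order at the transition state, and H7-C7 has made 51% of its change in bond order. In absolute terms, the saddle point has H7-C3 with a bond order of 0.45 and H7-C7 with a bond order of 0.44. What about the two other bonds at C3? The same structure gives C7-C3 with a bond order of 1.39 and O6-C3 with a bond order of 1.21. Taken as a couple, H7-C3 and H7-C7 give a synchronicity of 0.96 at the transition state. Where does that leave the transition state between the two ends? The saddle point is central, and along the path the bonds change in one stage.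

Now you can turn to the two carbons and their charges. The calculation pairs C3 with a charge of -0.01 e at the reactant end of the path with C3 with a charge of -0.11 e at the transition state. At the other carbon you find C7 with a charge of -0.29 e at the reactant end of the path beside C7 with a charge of -0.19 e at the transition state.

Only now do you come to energies. Here the level is ωB97M-V/def2-TZVP//B3LYP-D3(BJ)/def2-SVP in the gas phase, energies are told in electronic energy and a barrier is measured from the reactant at its lowest located minimum, save where something else is named. How high is the climb, then? The calculation gives a 20.8 kcal/mol barrier at ωB97M-V/def2-TZVP//B3LYP-D3(BJ)/def2-SVP in the gas phase, in electronic energy, above the reactant at its lowest located minimum. Does a polar continuum around the molecule move that? Going from the gas phase to the SMD (solvation model based on density) continuum model of acetonitrile at B3LYP-D3(BJ)/def2-SVP, in electronic energy, moves the barrier, counted from the reactant at its lowest located minimum, by 0.4 kcal/mol: the two values count as about the same. And where does the step end? The path finishes with a -50.5 kcal/mol reaction energy at ωB97M-V/def2-TZVP//B3LYP-D3(BJ)/def2-SVP in the gas phase, in electronic energy, between the reactant and the product, each at its lowest located minimum.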